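`C1CC([C:7](C2CCC2)([C:4]#[N:3])[SiH3:9])C1`

As drawn, C7 carries four groups: two cyclobutyl rings, the silyl group through Si9, and the cyano group through C4. Each cyclobutyl ring has four carbons and is attached to C7 through one of them. C4 is triply bonded to N3, and N3 is the terminal atom of the cyano group and bears nothing else. The reaction is `C1CC([C:7](C2CCC2)([C:4]#[N:3])[SiH3:9])C1>>C1CC([C:7](C2CCC2)=[C:4]=[N:3][SiH3:9])C1`. The step drawn here, read from left to right, is a 1,3 shift of silicon from carbon to nitrogen in alpha-silyl nitriles. The bond Si9-C7 breaks and the bond Si9-N3 forms. C7-C4 gains double-bond character, and C4-N3 is drawn as a double bond on the right.

From the structures one would expect a single bridged transition state, with Si9 over the edge from C7 to N3. The forecaster reasoned that silicon tolerates a partly bonded arrangement well and that Si9 would interact with both ends at once. The two bond changes should then be simultaneous, and the path should run as one smooth stage. The forecaster expected the flattening of C7 and the two cyclobutyl groups to lower the barrier somewhat. A nitrile nitrogen should be a poor nucleophile, and bending the cyano group should cost energy. From the balance of these effects the forecaster inferred a figure for the barrier. The transition state should stand roughly midway, since neither the breaking nor the forming bond would clearly lead.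

Now to the calculation. Energies are given in electronic energy at B3LYP-D3(BJ)/def2-SVP in the gas phase and a barrier is counted from the minimum at the reactant end of the path, unless something else is named. Charges are IAO charges and bond orders are Wiberg bond orders in the IAO basis.

Where on the path does the transition state lie? 43% of the stretch of the path in which the bonds change lies before the transition state. Look at Si9: once 43% of the stretch of the path in which the bonds change lies behind, the electronic energy at B3LYP-D3(BJ)/def2-SVP in the gas phase has come to 52.0 kcal/mol above the minimum at the reactant end of the path; Si9-N3 measures 2.16 Å (bond order 0.25), Si9-C7 measures 2.46 Å (0.24). The climb to the transition state comes out as a 50.9 kcal/mol barrier at ωB97M-V/def2-TZVP//B3LYP-D3(BJ)/def2-SVP in the gas phase, in electronic energy, above the minimum at the reactant end of the path. Beside it stands a 52.0 kcal/mol barrier at B3LYP-D3(BJ)/def2-SVP in the gas phase, in electronic energy, above the minimum at the reactant end of the path. On that second figure, the blind forecast of 33.0 kcal/mol for the barrier in electronic energy above the minimum at the reactant end of the path at B3LYP-D3(BJ)/def2-SVP in the gas phase came out 19.0 kcal/mol too low.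

How far have the two bonds to Si9 come at the transition state? At the transition state, Si9-N3 is less advanced than Si9-C7. The blind forecast that the transition state would be central holds: at the transition state the two forming and breaking bonds stand, on average, at 51% of their change in bond order; under 40% counts as early and over 60% as late, so it is central; the per cent of the stretch measures something else, the place on the way.

And do the two bonds change together or one after the other? The blind forecast that the two bonds would change together along the path, with neither clearly leading, is one that the numbers lean against: they put the breaking of Si9-C7 ahead of the forming of Si9-N3, though not by enough on every measure for a firm call. The forecast that the path would run in one stage holds: the path runs in one stage.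

Turning once more to Si9, once 100% of the stretch of the path in which the bonds change lies behind, the electronic energy at B3LYP-D3(BJ)/def2-SVP in the gas phase has come to 16.9 kcal/mol above the minimum at the reactant end of the path; Si9-N3 measures 1.80 Å (bond order 0.78), Si9-C7 measures 3.24 Å (0.04). From the point at 100% of that stretch the energy has 10.3 kcal/mol yet to fall to the minimum at the product end of the path. The calculation gives a 6.6 kcal/mol reaction energy at B3LYP-D3(BJ)/def2-SVP in the gas phase, in electronic energy, between the minima at the two ends of the path.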